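Problem. Take the step `[NH2+:5]=[CH-:9].C=CN[CH:6]=[CH2:2]>>[H]/[N:5]=[CH:9]/[CH:6](NC=C)[CH3:2]`, in which a small ylide adds to one vinyl group of a divinylamine. How high is the barrier, and how long are C6-C9, C2-H5 and N5-H5 at the transition state? The answer is wanted in the following convention. The RGD1 data set gives the saddle point and the energies: electronic energies at B3LYP-D3/TZVP in the gas phase, each side as the set optimised it, each molecule on its own. Ours, on the set's geometries, are the bond orders (Wiberg, IAO basis) and the IAO charges, at B3LYP-D3(BJ)/def2-SVP. The set assigned the saddle point to this reaction with a trained classifier, and it reports no path followed from it at a DFT level.

Solution. What has to be known to begin with is which bonds change, and the drawn structures tell that. C6-C9 forms and C2-H5 forms, while N5-H5 breaks. C6-C2, drawn double in the reactant, drops to a single bond in the product. The reacting atoms H5, N5, C9, C6 and C2 make a ring of five at the transition state, and the product is one molecule.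

What could be said of the height without a computer? The forecaster reasoned that trading a carbene for a closed-shell imine should release much energy, so that the saddle point should be early. It reasoned that donation from nitrogen should tame the carbene, and that a bent hydrogen transfer in the small ring should cost something. The forecaster also thought that attraction between the partners would pull the energy down. From an early saddle point it expected a long C6-C9 distance. It expected some stretch in N5-H5 because it judged C2 basic and H5 polarised, and it thought the earliness would limit that stretch.

How high, then? The climb comes out as a 12.1 kcal/mol barrier above the separate reactants. The blind forecast of 8.0 kcal/mol for the barrier was 4.1 kcal/mol too low. What lies on the product side? The calculation finds a reaction energy of -58.8 kcal/mol. The way back faces a reverse barrier above the product that comes to 70.9 kcal/mol.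

Where does the saddle point stand between the two sides? The saddle point is early, and the three forming and breaking bonds have made 39% of their change in bond order on average at the transition state.

How long are the three bonds there? The optimised structure has C6-C9 at 2.29 Å and C2-H5 at 1.48 Å and N5-H5 at 1.24 Å. On the new carbon-carbon contact: the forecast of 2.15 Å for C6-C9 was 0.14 Å too short, which counts as a hit. For the bond that gives up its hydrogen, the forecast of 1.10 Å for N5-H5 was 0.14 Å too short, which counts as a hit.

In short: a barrier of 12.1 kcal/mol above the separate reactants at B3LYP-D3/TZVP; C6-C9 at 2.29 Å and C2-H5 at 1.48 Å and N5-H5 at 1.24 Å at the transition state.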